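Start with what you can read off the drawing: `NC(=O)/[C:7](=[CH:9]\CCCC[CH:6]=[CH2:5])[CH:4]=[CH2:1]>>NC(=O)[C:7]1=[CH:4][CH2:1][CH2:5][C@@H:6]2CCCC[C@H:9]21`. C7 carries the amide group and is bonded to both C4 and C9. C9 carries the chain of four methylene groups that runs to C6, while C1 and C5 are methylene ends. What has to change? C9-C6 forms and C1-C5 forms, so two new bonds close a six-membered ring of C1, C4, C7, C9, C6 and C5. The chain then makes up another six-membered ring on C9 and C6. C7-C4 rises to a double bond, and C9-C7, C4-C1 and C6-C5 each drop to a single bond. As drawn, from left to right, this step is an intramolecular Diels-Alder reaction.

The saddle point and the minima on both sides were optimised at B3LYP-D3(BJ)/def2-SVP, and at this saddle point the ring fusion is trans. Every other level you meet today is a single point on those geometries. So two questions are open. How high is the barrier, and how far does its value differ from level to level?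

Let us fix the convention: unless something else is named, barriers are counted from the reactant at its lowest located minimum and given in electronic energy, in the gas phase, at B3LYP-D3(BJ)/def2-SVP. For the climb to the saddle point, the calculation gives a 21.9 kcal/mol barrier above the reactant at its lowest located minimum, in electronic energy at B3LYP-D3(BJ)/def2-SVP in the gas phase. For the whole step, you have a -43.5 kcal/mol reaction energy between the reactant and the product, each at its lowest located minimum, in electronic energy at B3LYP-D3(BJ)/def2-SVP in the gas phase.

Now keep the functional and change the basis set. What do you get? You get a 24.1 kcal/mol barrier above the reactant at its lowest located minimum, in electronic energy at B3LYP-D3(BJ)/def2-TZVP//B3LYP-D3(BJ)/def2-SVP in the gas phase. From B3LYP-D3(BJ)/def2-SVP to B3LYP-D3(BJ)/def2-TZVP//B3LYP-D3(BJ)/def2-SVP the barrier, counted from the reactant at its lowest located minimum, rises by 2.2 kcal/mol; both barriers are in electronic energy in the gas phase. The step as a whole stands at a -37.7 kcal/mol reaction energy between the reactant and the product, each at its lowest located minimum, in electronic energy at B3LYP-D3(BJ)/def2-TZVP//B3LYP-D3(BJ)/def2-SVP in the gas phase.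

Return to the basis set you started with and swap the functional. This single point yields a 19.7 kcal/mol barrier above the reactant at its lowest located minimum, in electronic energy at PBE0-D3(BJ)/def2-SVP//B3LYP-D3(BJ)/def2-SVP in the gas phase. From B3LYP-D3(BJ)/def2-SVP to PBE0-D3(BJ)/def2-SVP//B3LYP-D3(BJ)/def2-SVP the barrier, counted from the reactant at its lowest located minimum, falls by 2.2 kcal/mol; both barriers are in electronic energy in the gas phase. For the whole step, you now read a -54.3 kcal/mol reaction energy between the reactant and the product, each at its lowest located minimum, in electronic energy at PBE0-D3(BJ)/def2-SVP//B3LYP-D3(BJ)/def2-SVP in the gas phase.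

One level remains, and it differs from the starting level in both functional and basis set. What does it say? Here the climb comes out as a 23.3 kcal/mol barrier above the reactant at its lowest located minimum, in electronic energy at M06-2X/6-31G(d)//B3LYP-D3(BJ)/def2-SVP in the gas phase. From B3LYP-D3(BJ)/def2-SVP to M06-2X/6-31G(d)//B3LYP-D3(BJ)/def2-SVP the barrier, counted from the reactant at its lowest located minimum, rises by 1.4 kcal/mol; both barriers are in electronic energy in the gas phase. The whole step, finally, stands at a -49.6 kcal/mol reaction energy between the reactant and the product, each at its lowest located minimum, in electronic energy at M06-2X/6-31G(d)//B3LYP-D3(BJ)/def2-SVP in the gas phase. Outside that comparison, ωB97M-V/def2-TZVP, which benchmarks usually find more accurate, gives this step a barrier of 26.4 kcal/mol and a reaction energy of -46.6 kcal/mol on the same geometries.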